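`[C:8]([C:7]1([CH3:1])[CH2:4][CH2:2][CH2:3][CH2:6][CH2:5]1)(N(Cc1c(F)c(cc(F)c1)F)C)=O`

Look at the rings first: a benzene ring carrying fluorine atoms and a cyclohexane ring, and a chain of atoms joins them. A methylene group links the benzene ring to an amide nitrogen, which also bears a methyl group, and the carbonyl carbon C8 of that amide sits on ring carbon C7. Here is the whole molecule: `[C:8]([C:7]1([CH3:1])[CH2:4][CH2:2][CH2:3][CH2:6][CH2:5]1)(N(Cc1c(F)c(cc(F)c1)F)C)=O`. What moves here? You follow the cyclohexane ring, C7-C4-C2-C3-C6-C5, and nothing else. No bond forms or breaks: this is a cyclohexane ring leaving its chair. Now read the ring atom by atom. C7 is the busy corner, holding the methyl group C1 and the amide carbon C8 beside its ring neighbours C4 and C5, while C2, C3, C4, C5 and C6 carry only hydrogen atoms. The amide and the benzene ring hang from C7 as one long arm. The origin of both geometries and energies is a neural network potential, OrbMol v2. Which way do the groups on C7 point at the start? The chair is the one in which C8 on C7 is axial and C1 on C7 is equatorial. Is this the lower chair of the pair? Whether this chair is the lower of the two was not computed. What shape does the ring reach? From the chair the ring goes over to a twist-boat. And how deep is the pucker along the way? The ring's puckering amplitude goes from 0.57 Å in the chair to 0.57 Å in the transition state and to 0.78 Å in the twist-boat. The potential was built to copy ωB97M-V in def2-TZVPD. Now, what does the journey cost you? Numbers mean gas-phase electronic energy, counted from the starting form, unless noted. On its way to the saddle point the ring crosses a 10.3 kcal/mol barrier in electronic energy. The path started from a single initial conformer. The same step carries a free energy barrier of 11.3 kcal/mol at 298 K (low modes treated after Grimme). Counted from the start, the final form is 4.5 kcal/mol higher in electronic energy. From the twist-boat the ring faces a barrier of 5.8 kcal/mol in electronic energy for the way back. In free energy at 298 K, the end minus the start is 4.7 kcal/mol. The step stops before the other chair, which was not calculated.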